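The ring of atoms in which the bonds change exists only at the saddle point, and the reaction as drawn names its members: `C1CO[B:9]([CH2:6][CH:1]=[CH2:8])O1.FC(F)C[CH:4]=[O:2]>>FC(F)C[C@H:4]([CH2:8][CH:1]=[CH2:6])[O:2][B:9]1OCCO1`.

On the left stands an allyl group on boron: B9 carries C6, C6 carries C1, and C1 is joined by a double bond to C8, the terminal methylene carbon. B9 also belongs to a five-membered ring with two oxygens and a two-carbon bridge, and no bond of that ring changes in this step. The other partner is an aldehyde: C4 is doubly bonded to O2 and carries one hydrogen and a short chain, a methylene and then a carbon bearing two fluorines.

Count round from boron: B9, C6, C1, C8, then across to C4, then O2, and back to B9. At the saddle point these six reacting atoms form a ring, and its shape is a chair. Two bonds form: C8-C4 joins the terminal allyl carbon to the aldehyde carbon, and B9-O2 joins boron to the aldehyde oxygen. One bond breaks: C6-B9 is lost. The double bonds shift along the ring: C1-C6 rises to a double bond, C8-C1 drops to a single bond, and O2-C4 drops to a single bond.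

Now read the product, `[CH2:6]=[CH:1][CH2:8][C@@H:4](CC(F)F)[O:2][B:9]1OCCO1`. C4 carries a hydrogen, O2, C8 and the fluorinated chain, four different groups, and it is drawn with one configuration. B9 has three oxygens around it. The point to keep at the bench is the swap of allyl ends: the new carbon-carbon bond grows from C8, while C6, the carbon that held boron, ends as the terminal alkene carbon.

How high is the pass through that chair?

Energies are electronic, at B3LYP-D3(BJ)/def2-SVP; the barrier is counted from the complex of the two partners; each number in a solvent rests on single points at the gas-phase geometries and is set against the gas phase; 0.5 kcal/mol or less counts as about the same. The calculation gives this step a barrier of 9.0 kcal/mol in the gas phase. With the conductor-like model, acetonitrile lowers the barrier by 0.8 kcal/mol; toluene lowers it by 0.5 kcal/mol: the second counts as about the same as in the gas phase. With SMD, acetonitrile lowers the barrier by 0.6 kcal/mol; toluene lowers it by 0.3 kcal/mol: the second counts as about the same as in the gas phase. The conductor-like model and SMD lie within 0.5 kcal/mol of each other in the barrier, for each solvent. The charges are IAO charges. The labelled atoms are the boron B9, the aldehyde oxygen O2, the aldehyde carbon C4 and the allyl carbons C6, C1 and C8; at them C8-C4 forms, B9-O2 forms, C6-B9 breaks, C1-C6 rises to a double bond, C8-C1 drops to a single bond and O2-C4 drops to a single bond. The labelled atoms bear 0.24 e less charge, whatever its sign, at the transition state than at the reactant end of the path. In every 100 steps computed alike whose labelled atoms bear over 0.10 e less charge, signs aside, at the transition state, acetonitrile in the conductor-like model lowers the barrier in 31, raises it in 34 and leaves it about the same in 35: this step belongs to the 31 with the lower barrier; in SMD acetonitrile lowers this step's barrier.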